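`CC(=O)Oc1ccc([C:3]#[N+:8][S-:9])cc1.Cl[C:6]#[CH:5]`

As drawn, the reacting carbon C3 of one molecule bears a benzene ring, and the alkyne carbons of the other bear one substituent each: chlorine on C6, hydrogen on C5. The reaction reads `CC(=O)Oc1ccc([C:3]#[N+:8][S-:9])cc1.Cl[C:6]#[CH:5]>>CC(=O)Oc1ccc(-[c:3]2[n:8][s:9][c:6](Cl)[cH:5]2)cc1`. As drawn, from left to right, this step is a 1,3-dipolar cycloaddition of a nitrile sulfide to an alkyne. The nitrile sulfide `CC(=O)Oc1ccc([C:3]#[N+:8][S-:9])cc1` contains a chain of three atoms, C3, N8 and S9. C3 is triply bonded to N8, N8 carries a formal positive charge, and S9, at the end of the chain, carries a formal negative charge and is bonded to N8 alone. The benzene ring on C3 has a second substituent at the para position, an acetoxy group joined to the ring through its ester oxygen. The ester group and the benzene ring hold no reacting atom. The alkyne `[CH:5]#[C:6]Cl`, chloroethyne, has a triple bond C5-C6 with two different ends: C5 bears hydrogen and C6 bears chlorine. Two bonds form between the molecules. C3, the carbon end of the chain, bonds to C5, the hydrogen-bearing end of the alkyne, and this gives the new bond C3-C5. S9, the sulfur end of the chain, bonds to C6, the chlorine-bearing end, and this gives the new bond S9-C6. No bond breaks as drawn. C3-N8 and C5-C6, drawn as triple bonds in the reactants, are ring bonds in the product `CC(=O)Oc1ccc(-[c:3]2[cH:5][c:6](Cl)[s:9][n:8]2)cc1`. This product holds a new five-membered isothiazole ring with no formal charge on N8 or S9; C3 now bears the benzene ring, C5 its hydrogen, and C6 its chlorine beside S9. Both barriers count from the separated molecules, at B3LYP-D3(BJ)/def2-SVP in the gas phase, with geometries and harmonic frequencies of that level; in this class two molecules meet at the saddle point. Zero-point energy is what a molecule's vibrations keep at absolute zero; a barrier takes in its change from starting point to saddle point. In electronic energy 8.5 kcal/mol, with zero-point energy 8.8 kcal/mol: this reaction's correction comes to +0.3 kcal/mol. Four in five of 337 counted reactions of the class show a correction from +0.3 kcal/mol to +0.8 kcal/mol, median +0.5 kcal/mol. Adding 0.5 kcal/mol to the electronic barrier of each of these reactions gave the one with zero-point energy to within 0.3 kcal/mol in at least four cases in five: the margin to keep. This reaction's own sum, 9.0 kcal/mol, misses the computed 8.8 kcal/mol by 0.2 kcal/mol: inside the margin.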